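Notes to self, one ring closure. What the forecaster could see was the drawn reaction, `C1C[C@@H](/C=C/c2c(cccc2C)C)[N:6](CCC[CH2:1][Br:9])CC1>>[CH2:1]1CCC[N+:6]21CCCC[C@H]2/C=C/c1c(C)cccc1C.[Br-:9]`, and the list of bonds that change. What it could not see was any number from the calculation. N6-C1 forms and C1-Br9 breaks. The drawing shows a displacement of bromide by an amine of the same chain, which closes a ring. The reactant is neutral, and the products are a cation and a bromide anion. The drawn cation holds two rings that share one atom, one of five members and one of six.

Now the forecaster's line of thought on the barrier. The forecaster reasoned that in the gas phase only the attraction between the ammonium centre and the leaving bromide would stabilise the developing charge. It expected that to push the barrier up. The forecaster thought the short tether would cut the entropic cost of bringing the two reacting ends together. It reasoned that the chain would bend the attack angle away from linear at some cost in energy. The forecaster judged N6 a fairly strong nucleophile on account of its three alkyl substituents. It also judged C1 to be unhindered and bromide to be a good leaving group. The forecaster arrived at its barrier by balancing these factors.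

On the geometry, the forecaster reasoned that in the gas phase the transition state would be late, since the charge separation would be repaid only near the product side. It expected C1-Br9 to be stretched well beyond its normal length. It expected N6-C1 to be fairly short, though clearly longer than the final bond. The forecaster argued that the ring constraint would favour a compact approach of the nitrogen.

Now the calculation. The origin of coordinates and energies is the neural network potential OrbMol v2. The scale is gas-phase free energy (298 K, 1 atm, low modes after Grimme), from the minimum at the start of the path. The two sides of the step differ by a 5.3 kcal/mol reaction energy from one end of the path to the other, the products staying together as an ion pair. The height of the step comes out as a barrier of 26.0 kcal/mol. The blind guess of 23.0 kcal/mol for the barrier turned out 3.0 kcal/mol too low. One initial conformer stands behind the barrier.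

On to the geometry of the saddle point. Bond orders are of Wiberg's kind, computed with GFN2-xTB. The optimised structure carries an N6-C1 bond order of 0.36 at the saddle point, next to a C1-Br9 bond order of 0.52.

The forming bond comes next, with N6-C1 measuring 1.54 Å at the product end as its reference in the product. The transition state has an N6-C1 separation of 2.02 Å at the saddle. The forecast of 2.05 Å for N6-C1 was 0.03 Å too long.

Last, the breaking bond, which begins in the reactant with C1-Br9 measuring 1.96 Å in the path's first minimum. The saddle point shows C1-Br9 at 2.53 Å at the saddle point. The forecast of 2.55 Å for C1-Br9 ended up 0.02 Å too long. The potential was built to copy ωB97M-V/def2-TZVPD. The reaction energy is uphill only because nothing solvates the ions in the gas phase: in a polar solvent such a ring closure runs downhill, to the ammonium salt.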